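Look at the drawing and ask what sits at the reacting atoms: `Cl[C:10]([CH:9]=[C:7]=[O:2])=[O:8].C[Si](C)(C)C[CH:5]=[O:3]>>C[Si](C)(C)C[C@H:5]1[O:8][C:10](Cl)=[CH:9][C:7](=[O:2])[O:3]1`. As drawn, from left to right, this step is a [4+2] cycloaddition of an alpha-oxoketene with a carbonyl compound to a 1,3-dioxin-4-one.

What do you see on the left? The first molecule, `[O:2]=[C:7]=[CH:9][C:10](=[O:8])Cl`, is a ketene: O2 is doubly bonded to C7, and C7 is doubly bonded to C9. On C9 sits an acid chloride group, whose carbon C10 bears the chlorine and is doubly bonded to O8. The second molecule, `C[Si](C)(C)C[CH:5]=[O:3]`, is an aldehyde: C5 is doubly bonded to O3, and the methylene group on C5 carries the trimethylsilyl group.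

And on the right? You find one molecule, `C[Si](C)(C)C[C@@H:5]1[O:3][C:7](=[O:2])[CH:9]=[C:10](Cl)[O:8]1`, built around a six-membered ring. Where do the ring oxygens come from? O3 comes from the aldehyde, and O8 comes from the acid chloride group.

Which bonds are new? O8-C5 forms, and C7-O3 forms, and these two bonds join the two molecules. Which bonds are gone? No bond between two atoms is lost outright in the drawing, but three double bonds are. C5-O3 drops to a single bond, O8-C10 drops to a single bond, and C9-C7 drops to a single bond. C10-C9 rises to a double bond. C5 is drawn as a stereocentre in the product, with one configuration.

Energies, geometries and harmonic frequencies alike come from B3LYP-D3(BJ)/def2-SVP, gas phase; both reaction energies are differences between the separate, relaxed molecules of the two sides, product side less reactant side; the class is one in which two molecules become one. This step has an electronic reaction energy of -20.7 kcal/mol; with zero-point energy it stands at -15.5 kcal/mol: a correction of +5.2 kcal/mol. Every vibration keeps some energy even at absolute zero, its zero-point energy; where two molecules join, part of their translation and rotation turns into new vibrations, which add to the product side's zero-point energy. Over all 22,029 computed steps in which two molecules become one, whatever their class, none larger than 28 non-hydrogen atoms, the median of the corrections is +4.5 kcal/mol and four in five fall between +3.4 kcal/mol and +5.6 kcal/mol; for a step whose class is not counted, that gives: electronic reaction energy plus 4.5 kcal/mol, margin 1.1 kcal/mol. That margin comes from the classes counted, most of them cycloadditions, and holds less often outside them. For the 473 steps counted in this class alone the correction has a median of +5.1 kcal/mol and spans +4.4 kcal/mol to +6.4 kcal/mol in four cases of five; the step told here stands inside that range. The reaction energy with zero-point energy of a further step of this class is estimated by its electronic reaction energy plus 5.1 kcal/mol, the margin being 1.3 kcal/mol (how far that range reaches from its median); it is the correction's spread that the margin measures: how accurate the reaction energy is at this level is another matter. For this step the count of molecules alone leads to -16.2 kcal/mol, the calculation to -15.5 kcal/mol: a gap of 0.7 kcal/mol, inside the count's margin of 1.1 kcal/mol. The class's rule, worked likewise: -20.7 kcal/mol plus 5.1 kcal/mol gives -15.6 kcal/mol, 0.1 kcal/mol from the computed -15.5 kcal/mol, inside the class's margin of 1.3 kcal/mol; here the class's rule comes nearer.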